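Reading the drawing, `COC(=O)[c:11]1[n:1][cH:7][cH:6][n:2][n:4]1.CC[C:8](C)=[CH2:3]>>CC[C@:8]1(C)[C@H:6]2[CH:7]=[N:1][C@:11](C(=O)OC)([N:4]=[N:2]2)[CH2:3]1`, at its reacting atoms: the methyl ester group sits on C11, a methyl and an ethyl group on C8, one hydrogen on C6 and two hydrogens on C3. The step drawn here, read from left to right, is a Diels-Alder reaction of an azine with an alkene or allene. On the left stands `COC(=O)[c:11]1[n:1][cH:7][cH:6][n:2][n:4]1`, a triazine: a six-membered ring of three nitrogens, N1, N2 and N4, and three carbons, C6, C7 and C11. Its partner, `[CH2:3]=[C:8](C)CC`, is an open-chain alkene whose double bond C3-C8 joins a methylene end to a carbon with no hydrogen. On the right stands one molecule, `CC[C@@:8]1(C)[CH2:3][C@:11]2(C(=O)OC)[N:1]=[CH:7][C@H:6]1[N:2]=[N:4]2`, a bicyclic adduct. Two bonds form, C11-C3 and C6-C8: the methylene end C3 bonds to the ester-bearing C11, and C8, with its methyl and ethyl groups, bonds to the hydrogen-bearing C6. No bond breaks as drawn. C3-C8 drops to a single bond. Of the old ring bonds, N4-N2 and N1-C7 each rise to a double bond, while C11-N4, C11-N1, N2-C6 and C7-C6 each drop to a single bond. C11 and C6 are now the bridgeheads, linked by three bridges of two atoms each: N1 and C7, N4 and N2, C3 and C8. The product is drawn with a defined configuration at C6, C8 and C11. A single level serves throughout, B3LYP-D3(BJ)/def2-SVP in the gas phase, for geometries and harmonic frequencies too; both reaction energies are taken between the separate, relaxed molecules of the two sides, the reactant side's energy being taken off the product side's; the class is one in which two molecules become one. The electronic reaction energy of this step, -16.1 kcal/mol, becomes -12.2 kcal/mol with zero-point energy: the correction amounts to +3.9 kcal/mol. The correction is a change in zero-point energy, the energy that every vibration keeps even at absolute zero: one molecule made from two has more vibrations than the two had together. Leaving the class aside and counting all 22,029 computed steps in which two molecules become one, none larger than 28 non-hydrogen atoms, the median of the corrections is +4.5 kcal/mol and four in five fall between +3.4 kcal/mol and +5.6 kcal/mol; without a class to go by, the estimate is the electronic reaction energy plus 4.5 kcal/mol, give or take 1.1 kcal/mol. That count is mostly of cycloadditions, though, and a whole class of any kind can lie outside its margin. +4.1 kcal/mol is the median correction of 586 counted steps of this one class; four in five of them lie from +3.6 kcal/mol to +4.6 kcal/mol; the step told here stands inside that range. To estimate the reaction energy with zero-point energy of a further step of this class, add 4.1 kcal/mol to its electronic reaction energy and allow 0.5 kcal/mol, as far as that range reaches from the median; the two margins come from how far the corrections scatter; the error of the level itself is in neither. For this step the coarser estimate is -11.6 kcal/mol, the computed value -12.2 kcal/mol: 0.6 kcal/mol away, inside the coarser rule's margin of 1.1 kcal/mol. By the class's rule the estimate is -16.1 kcal/mol plus 4.1 kcal/mol, or -12.0 kcal/mol: a gap of 0.2 kcal/mol to the computed -12.2 kcal/mol, inside that rule's margin of 0.5 kcal/mol; of the two the class's rule lands nearer.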